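`[CH:1]#[N+:4][NH-:2].CCOC(=O)[CH:7]=[C:9](C)C>>CCOC(=O)[C@@H:7]1[CH:1]=[N:4][NH:2][C:9]1(C)C`

`[CH:1]#[N+:4][NH-:2].CC(C)O[CH:7]=[C:9](C)C>>CC(C)O[C@@H:7]1[CH:1]=[N:4][NH:2][C:9]1(C)C`

Read from left to right, both reactions drawn here are of one class: each is a 1,3-dipolar cycloaddition of a nitrile imine to an alkene.

The single change between the two structures lies on C7 of the alkene: the ethoxycarbonyl member carries an ethoxycarbonyl group there, bonded through its carbonyl carbon, and the isopropoxy member carries an isopropoxy group, bonded through its oxygen. The rest of the two drawings is shared. The partner of both alkenes is one three-atom chain: C1 bears one hydrogen and is triply bonded to N4, N4 carries a formal positive charge, and N2 bears one hydrogen and a formal negative charge. In each alkene, C7 also bears one hydrogen and is doubly bonded to C9, which bears two methyl groups. In both members two bonds form, C1-C7 and N2-C9, and none breaks. C7-C9 drops to a single bond, and C1-N4, drawn triple in the reactant, is drawn double in the product. The varied group therefore stands directly on an atom that gains a bond. Each product is a five-membered ring of C1, N4, N2, C9 and C7, with no formal charge on N4 or N2 and with the hydrogen still on N2.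

Electronic energy and the level B3LYP-D3(BJ)/def2-SVP apply to every barrier here; the zero of both barriers is the separated molecules; two barriers that lie 1.0 kcal/mol or less apart count as too close to call; the energies in both media rest on the geometries optimised in the gas phase.

The ethoxycarbonyl member's barrier stands at 3.6 kcal/mol and the isopropoxy member's at 8.5 kcal/mol in the gas phase, a gap of 4.9 kcal/mol with the ethoxycarbonyl member as the lower.

For the ethoxycarbonyl member the barrier in a conductor-like polarizable continuum model of toluene is 4.8 kcal/mol, for the isopropoxy member it is 10.1 kcal/mol; the gap is 5.3 kcal/mol, and the lower barrier is the ethoxycarbonyl member's.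

Between the gas phase and the conductor-like model of toluene the two barriers move by +1.2 kcal/mol (the ethoxycarbonyl member) and +1.6 kcal/mol (the isopropoxy member); with its sign, as the isopropoxy member's barrier less the ethoxycarbonyl member's, the gap reads +4.9 kcal/mol and then +5.3 kcal/mol: a move of 0.4 kcal/mol.

With 51 pairs of 66 reactions of this class counted, the same change of medium moves a barrier by 1.3 kcal/mol in the median and a pair's gap by 0.3 kcal/mol, sizes without sign; eight of ten gaps move by 0.6 kcal/mol or less; the order that is called in the gas phase, in 34 pairs, stands in the conductor-like model of toluene in 33, is turned round in none and is too close to call in 1; this pair is one of those counted.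

Where a further pair of the class comes in, the gap in the gas phase stands for the gap in the conductor-like model of toluene, give or take 0.6 kcal/mol in eight cases of ten; the barriers themselves move at least twice as far: 1.3 kcal/mol in the median against 0.3 kcal/mol; these numbers are on the change of medium alone, not on how true the continuum model is.

With 0.4 kcal/mol, the move of this pair's gap lies within the allowance of 0.6 kcal/mol; the pair's order holds: the ethoxycarbonyl member has the lower barrier in the gas phase and in the conductor-like model of toluene.

How often such an estimate holds was counted on some computed cases of the class; for further cases it may hold less often.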